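`Cl[C:1]#[N+:2][O-:4].COC(=O)[C:8]1=[CH:3]C(=O)C=CC1=O`

Start with the ring of five atoms at the saddle point, the ring in which the bonds change: C1, N2, O4, C3 and C8. Here is the reaction as drawn: `Cl[C:1]#[N+:2][O-:4].COC(=O)[C:8]1=[CH:3]C(=O)C=CC1=O>>COC(=O)[C@@:8]12C(=O)C=CC(=O)[C@@H:3]1[O:4][N:2]=[C:1]2Cl`. Where do these five atoms come from? Three of them, C1, N2 and O4, form the chain of the nitrile oxide `[O-:4][N+:2]#[C:1]Cl`. You see C1 carrying the chlorine and tied to N2 by a triple bond, with a formal plus on N2 and a formal minus on O4. The other two, C8 and C3, are the ends of one double bond in the quinone `COC(=O)C1=CC(=O)C=CC1=O`.

Now look at that six-membered ring. It holds two ketone carbonyl groups and two carbon-carbon double bonds. C8 bears the methyl ester group, C3 bears a hydrogen, and each of them is bonded to a ring carbonyl carbon. The other double bond of the ring carries only hydrogens, and you find it unchanged in the product.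

Which end of the chain goes to which end of the double bond? Read it off the product `COC(=O)[C@@:8]12C(=O)C=CC(=O)[C@@H:3]1[O:4][N:2]=[C:1]2Cl`: C1 is bonded to C8, and O4 is bonded to C3. So two bonds form, C1-C8 and O4-C3. And what becomes of the multiple bonds? C1-N2 drops to a double bond, and C8-C3 drops to a single bond. The chlorine stays on C1, and the product shows no formal charges. C8 now has four carbon neighbours: the ester carbon, C3, C1 and a ring carbonyl carbon. C3 has O4, C8, a ring carbonyl carbon and its hydrogen. A new five-membered ring of C1, N2, O4, C3 and C8 shares C8-C3 with the six-membered ring.

How high is the pass that this step has to cross?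

Energies are electronic, at B3LYP-D3(BJ)/def2-SVP; the barrier is counted from the complex of the two partners; each number in a solvent rests on single points at the gas-phase geometries and is set against the gas phase; 0.5 kcal/mol or less counts as about the same. For this step the calculation finds a barrier of 9.6 kcal/mol in the gas phase. For acetonitrile, the conductor-like model raises the barrier by 0.4 kcal/mol; SMD raises it by 0.5 kcal/mol: both count as about the same as in the gas phase. For toluene, the conductor-like model raises the barrier by 0.2 kcal/mol; SMD raises it by 0.5 kcal/mol: both count as about the same as in the gas phase. In the conductor-like model the barrier comes out about the same in acetonitrile and in toluene: 0.2 kcal/mol apart. Charges are IAO charges. The labelled atoms are C1, N2 and O4 of the chain and C8 and C3 of the six-membered ring, and at them C1-C8 and O4-C3 form, C1-N2 drops to a double bond and C8-C3 drops to a single bond. At the transition state the labelled atoms bear 0.22 e less charge, signs aside, than at the reactant end of the path. Take 100 steps computed alike whose labelled atoms bear over 0.10 e less charge, signs aside, at the transition state: acetonitrile in the conductor-like model lowers the barrier in 31 of them, leaves it about the same in 37 and raises it in 32; this step is among the 37 with about the same barrier; in SMD acetonitrile leaves this step's barrier about the same.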